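Which bonds have to be made and broken, and between which named atoms, in `Cc1cc(C2CC2)c[n:9]c1.C[C:7](=[O:6])[O:5][OH:8]>>Cc1cc(C2CC2)c[n+:9]([O-:8])c1.C[C:7]([OH:6])=[O:5]`?

The step drawn here, read from left to right, is an oxidation of a pyridine at nitrogen to its N-oxide by a peracid.

N9-O8 and H8-O6 have to be made, and O8-O5 and O8-H8 have to be broken. The pyridine is a six-membered ring with N9 as its one ring nitrogen. N9 is bonded to two ring carbons, bears no hydrogen and carries no formal charge. Each of these two carbons bears a hydrogen. The next ring carbon on one side bears a methyl group. The next ring carbon on the other side bears a cyclopropyl group, a three-membered carbon ring joined through one of its carbons. The remaining ring carbon stands between these two substituted positions and bears a hydrogen.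

The peracid is an open chain. C7 bears a methyl group, is double-bonded to O6 and single-bonded to O5. O5 is single-bonded to O8, which makes an oxygen-oxygen link, and O8 bears H8. O6 bears no hydrogen and has C7 as its one neighbour.

New in the ring product, N9 bears O8, with a formal positive charge on N9 and a formal negative charge on O8, and O8 has no other neighbour. At C7, O5-C7 rises to a double bond and C7-O6 drops to a single bond, and O6 bears the former H8 in the carboxylic acid that results.

B3LYP-D3(BJ)/def2-SVP for energies, geometries and harmonic frequencies alike, ideal gases at 298.15 K and 1 atm each; in this class two molecules meet at the saddle point, and barriers count from the separated molecules.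

To the electronic barrier are added the changes in zero-point energy and thermal enthalpy and the entropy term, which is minus the temperature times the change in entropy.

This step shows 10.8 kcal/mol as electronic barrier and 20.8 kcal/mol in free energy, hence a correction of +10.0 kcal/mol.

At the saddle point the two partners travel and tumble as one body; the free motion that is lost shows in the entropy term, +10.0 kcal/mol by itself.

The median of the corrections over 58 counted steps of this class is +10.2 kcal/mol; between +9.7 kcal/mol and +12.4 kcal/mol lie four of five; the step told here lies inside that range.

On a further step of the class add 10.2 kcal/mol to the electronic barrier and keep a margin of 2.2 kcal/mol: that held in at least four of five counted steps.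

Applied here the rule yields 21.0 kcal/mol, the calculation 20.8 kcal/mol; that leaves 0.2 kcal/mol, which is inside the margin.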